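`CC[CH:9]=[N+:3]=[N-:1].CN(C)C(=O)C[C:7]#[CH:2]`

The diazo carbon C9 of `CC[CH:9]=[N+:3]=[N-:1]` bears an ethyl group and one hydrogen, and it is double-bonded to N3, the formally positive central nitrogen, which is joined in turn to the formally negative terminal nitrogen N1. The alkyne `CN(C)C(=O)C[C:7]#[CH:2]` has two different ends. C2 is a bare terminus with one hydrogen, while C7 bears a methylene group that links the triple bond to the dimethylamide group. The carbonyl carbon of that group stands one atom away from C7, so it is not joined directly to the triple bond.

The two ends of the diazo unit can meet the two ends of the alkyne in two ways, and each way forms two new bonds. In the path named substituted carbon at nitrogen, `CC[CH:9]=[N+:3]=[N-:1].CN(C)C(=O)C[C:7]#[CH:2]>>CC[C@H:9]1[N:3]=[N:1][C:7](CC(=O)N(C)C)=[CH:2]1`, C9-C2 forms and N1-C7 forms. In the path named substituted carbon at carbon, `CC[CH:9]=[N+:3]=[N-:1].CN(C)C(=O)C[C:7]#[CH:2]>>CC[C@H:9]1[N:3]=[N:1][CH:2]=[C:7]1CC(=O)N(C)C`, C9-C7 forms and N1-C2 forms. Each product holds a five-membered ring of C9, N3, N1, C2 and C7. In each, C9-N3 drops to a single bond, and the triple bond between C2 and C7 becomes a double bond. The arm-bearing carbon C7 ends up bonded to N1 on one path and to C9 on the other.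

The forecaster reasoned that the diazo compound would be the electron-rich partner and the alkyne the electron-poor one. It reasoned that the filled orbital of the diazo compound would have its largest lobe on C9 and that the empty orbital of the alkyne would have its largest lobe on C2. The forecaster thought that the arm on C7 would act as a weakly donating alkyl group and would push that lobe further toward C2, but this direction is probably mistaken, since such a donor tends to shift the empty orbital toward C7. It expected C9 to pair with C2 and N1 to pair with C7. The forecaster argued that joining C9 to C7 would put two substituted centres into one forming bond, while the small N1 should tolerate C7 easily. The forecaster expected that the substituted carbon at nitrogen path would have the lower barrier.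

The level is ωB97M-V/def2-TZVP//B3LYP-D3(BJ)/def2-SVP in the gas phase, the energies are given in electronic energy and a barrier is counted from the separated molecules, unless something else is named. The blind forecast that the substituted carbon at nitrogen path would have the lower barrier does not hold: the barrier in electronic energy above the separated molecules at ωB97M-V/def2-TZVP//B3LYP-D3(BJ)/def2-SVP in the gas phase on the substituted carbon at carbon path, 13.6 kcal/mol, and that on the substituted carbon at nitrogen path, 13.8 kcal/mol, are about the same. Set side by side, the barrier in electronic energy above the separated molecules at ωB97M-V/def2-TZVP//B3LYP-D3(BJ)/def2-SVP in the gas phase of the substituted carbon at nitrogen path and that of the substituted carbon at carbon path lie 0.2 kcal/mol apart, which counts as about the same. The substituted carbon at carbon path and the substituted carbon at nitrogen path lie too close to name a winner.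

At each transition state the reacting atoms form a ring of five atoms. For these structures, the charges are IAO charges and the bond orders are of Wiberg's kind, in the IAO basis, at B3LYP-D3(BJ)/def2-SVP. The transition state is early in both paths. On the path that joins C9 to C2, C9-C2 has made 29% of its change in bond order at the transition state of the substituted carbon at nitrogen path, and N1-C7 has made 20% of its change in bond order. On the path that joins C9 to C7, C9-C7 has made 29% of its change in bond order at the transition state of the substituted carbon at carbon path, and N1-C2 has made 23% of its change in bond order.

At the diazo carbon, the charge on C9 at the transition state of the substituted carbon at carbon path, -0.13 e, and that at the transition state of the substituted carbon at nitrogen path, -0.12 e, are about the same. The remaining bond-forming atoms are N1 with a charge of -0.13 e at the transition state of the substituted carbon at nitrogen path, C2 with a charge of -0.25 e and C7 with a charge of -0.07 e. The same three atoms appear as N1 with a charge of -0.11 e at the transition state of the substituted carbon at carbon path, C2 with a charge of -0.26 e and C7 with a charge of -0.07 e.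

For the two ring products, the reaction energy in electronic energy between the separate, relaxed molecules of the two sides at ωB97M-V/def2-TZVP//B3LYP-D3(BJ)/def2-SVP in the gas phase on the substituted carbon at carbon path, -60.0 kcal/mol, and that on the substituted carbon at nitrogen path, -60.5 kcal/mol, are about the same. Another pair of barriers belongs beside these: the barrier in electronic energy above the separated molecules at B3LYP-D3(BJ)/def2-SVP in the gas phase on the substituted carbon at nitrogen path, 10.3 kcal/mol, is higher than that on the substituted carbon at carbon path, 9.2 kcal/mol.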